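How high is the barrier in `C/[N+:2]([CH2-:3])=[CH:8]/C.c1ccc([C:9]#[CH:7])nc1>>C[N:2]1[CH2:3][CH:7]=[C:9](c2ccccn2)[C@H:8]1C`, and what does its transition state look like?

Let us take this slowly, and begin with what the forecaster could see, and what not. It could see the two structures, the bonds that change, the level, the medium and the question you have just asked. It could see no number of the calculation at all.

So we start where it started, with the drawing. The step drawn here, read from left to right, is a 1,3-dipolar cycloaddition of an azomethine ylide to an alkyne. Partner A is `[CH2-:3]/[N+:2](C)=[CH:8]\C`, which bears N2, C3 and C8, and partner B is `[CH:7]#[C:9]c1ccccn1`, which bears C7 and C9. Now read the drawing atom by atom. N2 carries a methyl group and sits between C3 and C8. As drawn, N2 bears the positive formal charge and C3 the negative one. C3 is an unsubstituted methylene end, while C8 bears a methyl group and one hydrogen. In partner B, C9 carries the pyridyl ring, C7 carries only hydrogen, and a triple bond joins the two. Two bonds must form, C3-C7 and C8-C9. They close a ring of five atoms in the product: N2, C3, C7, C9 and C8. The double bond of that ring lies between C7 and C9.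

From these structures the forecaster reasoned that the dipole was very electron-rich, with high-lying filled orbitals. It thought the barrier would depend mostly on how well the alkyne accepted electrons. It reasoned that the pyridyl ring would polarize the triple bond and make C7 the more electrophilic site. The forecaster judged that C3 should be the ylide terminus best matched to C7. The forecaster expected C8-C9 to be the longer bond at the transition state because C8 carried a methyl group and C9 the heteroaryl group. The forecaster expected a small barrier because it judged the dipole highly reactive. The transition state should lie early, with both forming bonds still long. Keep those points in mind while we go through the numbers one at a time.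

Now to the calculation. The path runs in one stage, and its saddle point has a single imaginary frequency of 262i cm-1.

We need a yardstick for energies next. The setting, unless another is named: electronic energy, ωB97M-V/def2-TZVP//B3LYP-D3(BJ)/def2-SVP, the gas phase, with a barrier measured from the complex of the two partners. The climb to the saddle point comes out as a barrier of 4.9 kcal/mol at ωB97M-V/def2-TZVP//B3LYP-D3(BJ)/def2-SVP in the gas phase, in electronic energy, above the complex of the two partners. The blind forecast of 9.0 kcal/mol for the barrier in electronic energy above the complex of the two partners at ωB97M-V/def2-TZVP//B3LYP-D3(BJ)/def2-SVP in the gas phase lies 4.1 kcal/mol over the calculated value. Beyond the saddle point the path ends at the product, with a reaction energy of -81.9 kcal/mol at ωB97M-V/def2-TZVP//B3LYP-D3(BJ)/def2-SVP in the gas phase, in electronic energy, between the minima at the two ends of the path.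

Look next at the frontier orbitals. The calculation places the HOMO of partner A at -4.1 eV at B3LYP-D3(BJ)/def2-SVP and the LUMO of partner B at -1.4 eV at B3LYP-D3(BJ)/def2-SVP. The gap from the HOMO of partner A to the LUMO of partner B at B3LYP-D3(BJ)/def2-SVP, 2.6 eV, is smaller than the gap from the HOMO of partner B to the LUMO of partner A at B3LYP-D3(BJ)/def2-SVP, 7.1 eV.

Let us go back to the saddle point and to the distances between the reacting atoms. Take the bond that closes between the methyl-bearing end of partner A and the pyridyl-bearing carbon of partner B: the optimised structure has C8-C9 at 2.73 Å at the transition state. The forecast of 2.50 Å for C8-C9 is 0.23 Å shorter than the calculated value. The other forming bond stands at C3-C7 at 2.32 Å. The forecast of 2.25 Å for C3-C7 is 0.07 Å shorter than the calculated value and counts as a hit. As a yardstick, compare C8-C9 at 1.52 Å at the product end of the path and C3-C7 at 1.50 Å.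

Now consider the motion along the imaginary frequency. C8-C9 makes up 12% of the stretching of the two forming bonds in the imaginary mode, and C3-C7 makes up 88% of the stretching of the two forming bonds in the imaginary mode.

The remaining question needs bond orders, and the charges are IAO charges and the bond orders are of Wiberg's kind, in the IAO basis, at B3LYP-D3(BJ)/def2-SVP. The forming bonds show a C8-C9 bond order of 0.12 at the transition state and a C3-C7 bond order of 0.28. The bonds inside the partners stand at a C8-N2 bond order of 1.40, a C9-C7 bond order of 2.56 and a C3-N2 bond order of 1.28. Expressed as progress, C8-C9 stands at 10% of its change in bond order, and C3-C7 stands at 24% of its change in bond order. The two forming bonds have made 17% of their change in bond order on average. Across the two forming bonds the path has a synchronicity of 0.60 at the transition state. Along the path C8-C9 lags behind C3-C7.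

That leaves the place of the saddle point along the path: the blind forecast that the transition state would be early holds: the transition state is early.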